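Which bonds change, and between which atoms, in the step `O=[C:2]1[CH:5]=[C:1](OC(F)(F)F)[CH2:4]1>>O=[C:2]=[CH:5][C:1](OC(F)(F)F)=[CH2:4]`, and what barrier does it have?

C1 carries the trifluoromethoxy group and is doubly bonded to C5, which bears one hydrogen; C4 is a methylene carbon bonded to C1, and C2 is the carbonyl carbon bonded to both C4 and C5. These four carbons form the four-membered ring of the reactant `O=[C:2]1[CH:5]=[C:1](OC(F)(F)F)[CH2:4]1`. The step drawn here, read from left to right, is an electrocyclic ring opening of a cyclobutenone to a vinylketene.

One bond breaks: C2-C4, the ring bond between the carbonyl carbon and the methylene carbon. C2-C5 rises to a double bond, and C2 becomes the central carbon of a ketene unit, doubly bonded to oxygen and to C5. C5-C1 drops to a single bond. C1-C4 rises to a double bond, and C4 becomes a terminal methylene group. The product `O=[C:2]=[CH:5][C:1](OC(F)(F)F)=[CH2:4]` is an open chain with a ketene end at C2 and an alkene end at C4.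

Every barrier here is an electronic energy at B3LYP-D3(BJ)/def2-SVP; barriers are heights above the reactant at its lowest located minimum; every structure stays as optimised in the gas phase; a solvent model changes the energy alone. This step's barrier is 22.6 kcal/mol in the gas phase and 24.6 kcal/mol in a conductor-like polarizable continuum model of acetonitrile; that makes a shift of +2.0 kcal/mol. Looking at all 919 counted steps of this class, the shift of the barrier has +1.4 kcal/mol as its median and +0.4 kcal/mol to +2.1 kcal/mol as the span of eight in ten; this step is one of the counted; it lies within that span. Where a further step of this class comes in, add 1.4 kcal/mol to its barrier in the gas phase to estimate the one in the conductor-like model of acetonitrile; the margin on that is 1.0 kcal/mol, the farthest that the span runs from its median; the margin takes up the spread of the shift: how near a continuum model comes to a real solvent is another matter; the margin of this class is larger than half of its median shift (1.0 kcal/mol against 1.4 kcal/mol): in eight of ten counted steps the barrier shifts the same way, by +0.4 kcal/mol at one end and +2.1 kcal/mol at the other. On the present step 22.6 kcal/mol plus 1.4 kcal/mol comes out at 24.0 kcal/mol, while the conductor-like model of acetonitrile gives 24.6 kcal/mol; the gap, 0.6 kcal/mol, lies inside the margin; had nothing been added, 2.0 kcal/mol would lie between the two.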